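The question: what happens at the reacting atoms in the step `CO[C:7](=[S:8])[O:3][c:6]1ccc(-c2ccccn2)cc1>>CO[C:7]([S:8][c:6]1ccc(-c2ccccn2)cc1)=[O:3]`, and how high is its barrier?

In the reactant, C7 carries three atoms: S8 through a double bond, the oxygen of a methoxy group, and O3. O3 links C7 to C6, a carbon of a benzene ring. The ring position opposite C6 bears a pyridine ring, joined through the carbon next to its nitrogen. S8 and O3 both sit on C7, so the aryl carbon C6 lies one atom away from the carbon that holds S8. In the product, C6 is bonded to S8, C7 has its double bond to O3, and the methoxy group stays on C7.

The step drawn here, read from left to right, is a 1,3 shift of an aryl group from oxygen to sulfur in O-aryl thiono compounds.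

At C6, the drawing demands two changes: C6-S8 forms and C6-O3 breaks. What does the structure look like when the aryl group stands between the two heteroatoms? The saddle point, with a single imaginary frequency of 583i cm-1, has C6-S8 at 2.29 Å and C6-O3 at 1.84 Å at the transition state. For comparison, the reactant has a C6-O3 distance of 1.39 Å at the reactant end of the path, and the product has a C6-S8 distance of 1.78 Å at the product end of the path.

How far has each bond come at that point? By bond order is meant the Wiberg bond order in the IAO basis, by charge the IAO charge, at B3LYP-D3(BJ)/def2-SVP. The saddle point carries a C6-S8 bond order of 0.53 at the transition state and a C6-O3 bond order of 0.44. C6-S8 has covered 52% of the way to its product bond order, and C6-O3 has covered 54% of the way to its product bond order. The two bonds at C7 stand at an O3-C7 bond order of 1.40 and a C7-S8 bond order of 1.29.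

Where between reactant and product does this point lie, and how does the path reach it? On average the two forming and breaking bonds stand at 53% of their change in bond order, and the transition state is central. Along the path the bonds change in one stage.

What happens to the charge on the two heteroatoms that exchange the aryl group? The oxygen end shows O3 with a charge of -0.30 e at the reactant end of the path and O3 with a charge of -0.40 e at the transition state. The sulfur end shows S8 with a charge of -0.19 e at the reactant end of the path and S8 with a charge of -0.05 e at the transition state. The ring carbon between them shows C6 with a charge of 0.20 e at the reactant end of the path and C6 with a charge of 0.18 e at the transition state.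

Which motions make up the imaginary mode? C6-S8 makes up 26% of the stretching of the two forming and breaking bonds in the imaginary mode, and C6-O3 makes up 74% of the stretching of the two forming and breaking bonds in the imaginary mode.

That leaves the energy of the step: how high is the barrier, and where does the step end? Energies are given in electronic energy at ωB97M-V/def2-TZVP//B3LYP-D3(BJ)/def2-SVP in the gas phase and a barrier is counted from the reactant at its lowest located minimum, unless something else is named. The calculation places the transition state at a barrier that comes to 44.8 kcal/mol in electronic energy above the reactant at its lowest located minimum at ωB97M-V/def2-TZVP//B3LYP-D3(BJ)/def2-SVP in the gas phase. The step ends with a reaction energy that comes to -14.8 kcal/mol in electronic energy between the reactant and the product, each at its lowest located minimum at ωB97M-V/def2-TZVP//B3LYP-D3(BJ)/def2-SVP in the gas phase.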